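At the reactant end of the path, before any bond has started to change, the whole step stands in its drawing: `O=c1o[cH:2][cH:8][cH:1][c:7]1C(F)(F)F.C1CC1[C:4]#[CH:6]>>O=C1O[C@H:2]2[CH:8]=[CH:1][C@:7]1(C(F)(F)F)[CH:6]=[C:4]2C1CC1`. The step drawn here, read from left to right, is a Diels-Alder reaction of a 2-pyrone with an alkyne.

What is the ring molecule? It is a six-membered ring of five carbons and one oxygen, a cyclic ester. The ring oxygen is bonded on one side to the carbonyl carbon and on the other to C2, which carries a hydrogen. From C2 the ring runs on through C8 and C1, each with one hydrogen, to C7, and C7 closes the ring back to the carbonyl carbon. Written with localised bonds, the ring has double bonds at C8-C2 and C7-C1, with the single bond C1-C8 between them.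

What is the other molecule? It is a terminal alkyne. C6 is the end carbon and carries one hydrogen, C4 is the inner carbon and carries a cyclopropyl group, and C6-C4 is the triple bond.

Which bonds form? Two: C7-C6 forms and C2-C4 forms. The hydrogen-bearing end of the alkyne meets the ring carbon joined to the carbonyl carbon, and the inner alkyne carbon meets the ring carbon joined to the ring oxygen. No bond breaks in this step.

Which bonds change their order? C8-C2 drops to a single bond, and C7-C1 drops to a single bond. C1-C8 rises to a double bond. C6-C4 drops to a double bond.

What groups stand at the four carbons that take up the new bonds? C7 carries the trifluoromethyl group and sits next to the carbonyl carbon. C2 carries a hydrogen and the ring oxygen. C6 carries a hydrogen, and C4 carries the cyclopropyl group.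

What does the product look like? C2 and C7 are now bridgeheads, joined by three bridges of two atoms each. One bridge is the ring oxygen with the carbonyl carbon, one is C8 with C1, and one is C4 with C6. The last two bridges each hold a double bond.

How far have the two new bonds come at the saddle point of this step, and where does that place it among its like?

Counted from the complex of the two partners, the energies are electronic, at B3LYP-D3(BJ)/def2-SVP in the gas phase; how far a bond has come is measured by the share made of its change in Wiberg bond order from end to end of the path. 25.5 kcal/mol is the barrier, -30.2 kcal/mol the reaction energy. At the saddle point C7-C6 measures 2.24 Å (bond order 0.33) and C2-C4 measures 2.19 Å (bond order 0.35).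

The 234 steps of its class, computed alike, have a median of 33% for how far the two forming bonds have come at the saddle point, and eight of ten lie between 31% and 35%; here it is 35% on the mean: this step lies at the upper edge of that span, within a point of its end. Halved at the median of their reaction energies, -32.0 kcal/mol, these steps show a median of 32% at the saddle points of the more downhill half and of 34% in the other half: in this class the bonds have come less far at the saddle points of the more downhill steps; this step is of the less downhill half. The 159 classes computed alike, cut in three by their median reaction energies: in the most downhill third (-108.0 kcal/mol to -34.6 kcal/mol) the classes' saddle points lie at a median of 26%, in the middle third at 39%, in the third at the uphill end (-9.5 kcal/mol to +38.3 kcal/mol) at 51%; this step's class, at -32.0 kcal/mol, is of the middle third; for related steps textbooks know this direction, the more downhill the earlier the saddle point, as the Hammond postulate. In this step's class the bonds have come within 2 points of the class's median in eight of ten or more of the steps: so much to allow for on a next step of the class; less far the more downhill that next step is.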